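`CC[B:5](CC)[C@@H:2]1[CH:4]=[CH:3][CH:1]=[C:9]1OC`

A: One position varies in this series, the group on C9, and four groups are tried there: methoxy, bromo, difluoromethyl and trifluoromethyl. Take the methoxy member as the model, drawn with its labels: `CC[B:5](CC)[C@@H:2]1[CH:4]=[CH:3][CH:1]=[C:9]1OC>>CC[B:5](CC)[C@H:4]1[CH:2]=[C:9](OC)[CH:1]=[CH:3]1`.

B: Leave the group aside for a moment. What do all four members share?

A: Every member has a ring of five carbon atoms with two double bonds in it, and a boron atom carrying two ethyl groups on the one ring carbon that has only single bonds. That boron is B5, and the ring carbon holding it is C2. In each member B5-C4 forms and B5-C2 breaks, and the ring keeps its five atoms.

B: C2 has two ring neighbours, C4 and C9. Which one receives the boron?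

A: C4 in all four, the neighbour without the group. The boron moves away from C9.

B: And the double bonds of the ring?

A: They shift as drawn. C2-C9 rises to a double bond, and C3-C1 rises to a double bond. C4-C3 drops to a single bond, and C1-C9 drops to a single bond. Here is the product of the methoxy member, with the group still on its ring carbon: `CCB(CC)[C@@H]1C=CC(OC)=C1`.

B: Then where does the varied group stand relative to the reacting atoms?

A: Close by. In the reactant C9 is a direct neighbour of the carbon that bears boron. In the product C2 stands between C9 and C4. C9 is also an end of both C2-C9 and C1-C9, two of the ring bonds that change their character.

B: How do the members sort, going by the drawings alone?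

A: By the atom that joins the group to C9. The methoxy member is joined through oxygen. The bromo member, `CCB(CC)[C@H]1C=CC=C1Br`, is joined through bromine. The other two are joined through carbon: the difluoromethyl member, `CCB(CC)[C@H]1C=CC=C1C(F)F`, has two fluorines and a hydrogen on that carbon, and the trifluoromethyl member, `CCB(CC)[C@H]1C=CC=C1C(F)(F)F`, has three fluorines on it. That makes three groups of members by joining atom, with one pair among them.

B: Then the open questions are plain enough. How high is the barrier in each member, and what else changes from member to member along with it?

A: Barriers come up now. Here the level is ωB97M-V/def2-TZVP//B3LYP-D3(BJ)/def2-SVP in the gas phase, energies are told in electronic energy and a barrier is measured from the reactant at its lowest located minimum, save where something else is named. In rising order of the barrier in electronic energy above the reactant at its lowest located minimum at ωB97M-V/def2-TZVP//B3LYP-D3(BJ)/def2-SVP in the gas phase: the methoxy member, 2.6 kcal/mol; the bromo member, 4.4 kcal/mol; the trifluoromethyl member, 5.7 kcal/mol, and the difluoromethyl member, 6.1 kcal/mol, about the same.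

B: What is the width of that series?

A: Across the four, the calculation gives a range of 3.5 kcal/mol between the lowest and the highest value of the barrier in electronic energy above the reactant at its lowest located minimum at ωB97M-V/def2-TZVP//B3LYP-D3(BJ)/def2-SVP in the gas phase in the series. Beside it stands a range of 4.7 kcal/mol between the lowest and the highest value of the barrier in electronic energy above the reactant at its lowest located minimum at B3LYP-D3(BJ)/def2-SVP in the gas phase in the series.

B: One quantity at a time, then. Each member goes from one isomer to another. How far apart do reactant and product lie in energy?

A: In rising order of the reaction energy in electronic energy between the reactant and the product, each at its lowest located minimum at ωB97M-V/def2-TZVP//B3LYP-D3(BJ)/def2-SVP in the gas phase: the methoxy member, 0.6 kcal/mol, and the trifluoromethyl member, 0.7 kcal/mol, and the bromo member, 1.0 kcal/mol, and the difluoromethyl member, 1.6 kcal/mol, about the same.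

B: Now the transition state itself. The boron has a bond to give up and a bond to take on. How long is the one that breaks, B5-C2, in each member?

A: In rising order of the length of B5-C2 at the transition state: the methoxy member, 1.68 Å; the bromo member, 1.79 Å, and the difluoromethyl member, 1.80 Å, and the trifluoromethyl member, 1.82 Å, about the same.

B: And the one that forms, B5-C4?

A: The optimised structures have a B5-C4 distance of 1.84 Å at the transition state of the methoxy member and a B5-C4 distance of 1.78 Å at the transition state of the bromo member. Beside them stand a B5-C4 distance of 1.81 Å at the transition state of the difluoromethyl member and a B5-C4 distance of 1.80 Å at the transition state of the trifluoromethyl member.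

B: Look inside the methoxy member alone. How do its two boron distances stand to each other?

A: B5-C2 at the transition state of the methoxy member, 1.68 Å, is shorter than B5-C4, 1.84 Å.

B: Distances are one measure of the saddle point. What else is there to set beside the barriers?

A: The bonds themselves. Bond orders are Wiberg bond orders in the IAO basis, at B3LYP-D3(BJ)/def2-SVP. On that footing, in rising order of the share of its change in bond order that B5-C4 has made at the transition state: the methoxy member, 43%; the bromo member, 57%, and the difluoromethyl member, 58%, and the trifluoromethyl member, 58%, about the same.

B: And the bond on the other side of the boron?

A: For that one, in rising order of the share of its change in bond order that B5-C2 has made at the transition state: the methoxy member, 28%; the bromo member, 48%, and the difluoromethyl member, 49%, and the trifluoromethyl member, 50%, about the same.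

B: What is particular to the methoxy member, with its oxygen on C9?

A: Two facts belong to it. At the transition state of the methoxy member, B5-C2 is less advanced than B5-C4. In the calculation, the transition state of the methoxy member is early.

B: And where on the path do the other three members stand?

A: The transition state of the bromo member is central; the transition state of the difluoromethyl member is central; the transition state of the trifluoromethyl member is central.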